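On seeing the two structures, the forecaster thought of a single ring closure. It pictured the four-carbon chain of one molecule joining the alkene carbons of the other. What are the two molecules, and which atom sits where? In the labelled drawings partner A is `[CH2:1]=[CH:8]/[CH:6]=[CH:4]/Cl`, which bears C1, C4, C6 and C8, and partner B is `CO/[CH:9]=[CH:7]/C=O`, which bears C7 and C9. As drawn, C4 carries the chlorine, C1 is the unsubstituted methylene end, C9 carries the methoxy group and C7 the aldehyde group.

The forecaster reasoned that the aldehyde group should make C9 the electrophilic end of its alkene, and that the methoxy group on that same carbon would blunt this. It reasoned that the lone pair of the chlorine should make C1 the nucleophilic end of the chain. The forecaster concluded that C1-C9 would be the tighter contact at the transition state, and that C4-C7 would stay longer by a clear margin. For the barrier, the forecaster argued that the methoxy group would partly cancel what the aldehyde group does, and that the chlorine would help only a little. It therefore expected a climb somewhat above that of an unsubstituted pair of this kind. The forecaster judged that the bonds would be only partly developed, and it guessed a central transition state.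

What has to be known before any of this can be weighed? To begin with, the geometry of the saddle point. The drawn reaction requires that C1-C9 forms and that C4-C7 forms, and the reacting atoms make a ring of six in an endo arrangement, with the aldehyde carbonyl group s-cis to the C7-C9 double bond. The optimised saddle point has a single imaginary frequency of 530i cm-1. How close have C1 and C9 come? The optimised structure shows a C1-C9 distance of 1.93 Å at the transition state. The forecast of 2.12 Å for C1-C9 was 0.19 Å too long. And the other contact? There the calculation finds a C4-C7 distance of 2.54 Å. On that second length, the forecast of 2.42 Å for C4-C7 was 0.12 Å too short, which counts as a hit.

A length alone does not tell what the motion across the saddle consists of. In the mode itself, of the stretching of the two forming bonds in the imaginary mode, C1-C9 makes up 87%.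

Next comes the height of the climb, and a convention is needed to state it: unless something else is named, an energy here is an electronic energy at PBE0-D3(BJ)/def2-TZVP on geometries from B3LYP-D3(BJ)/def2-SVP in the gas phase, and a barrier is counted from the separated molecules. How much does the answer depend on the method chosen? A survey over five methods says that on the geometries optimised at B3LYP-D3(BJ)/def2-SVP, the saddle point's and those of the minima on both sides, the barrier in electronic energy above the separated molecules in the gas phase comes to 17.0 kcal/mol at B3LYP-D3(BJ)/def2-SVP, 28.3 kcal/mol at B3LYP/6-31G(d), 20.7 kcal/mol at M06-2X/6-311+G(d,p), 20.5 kcal/mol at ωB97X-D/def2-SVP and 18.9 kcal/mol at PBE0-D3(BJ)/def2-TZVP. Regarding the last of these values, the blind forecast of 19.0 kcal/mol for the barrier in electronic energy above the separated molecules at PBE0-D3(BJ)/def2-TZVP//B3LYP-D3(BJ)/def2-SVP in the gas phase was 0.1 kcal/mol too high, which counts as a hit.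

What does this climb consist of? A split into parts is available at the level of the geometry: the 22.4 kcal/mol of electronic energy to distort partner A, the 17.6 kcal/mol of electronic energy to distort partner B and the electronic interaction energy of -23.0 kcal/mol between them add up to the barrier of 17.0 kcal/mol in electronic energy above the separated molecules at B3LYP-D3(BJ)/def2-SVP in the gas phase. Does a surrounding medium matter? For one polar model, going from the gas phase to a conductor-like polarizable continuum model of acetonitrile at B3LYP-D3(BJ)/def2-SVP, in electronic energy, raises the barrier, counted from the separated molecules, by 1.3 kcal/mol. Where the path ends is answered by a -37.5 kcal/mol reaction energy in electronic energy between the separate, relaxed molecules of the two sides at PBE0-D3(BJ)/def2-TZVP//B3LYP-D3(BJ)/def2-SVP in the gas phase.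

The remaining question is where along the way the saddle point lies, and that calls for a measure of bonding. A definition is due here: by bond order is meant the Wiberg bond order in the IAO basis, by charge the IAO charge, at B3LYP-D3(BJ)/def2-SVP. For the two new bonds, the bond order of C1-C9 at the transition state, 0.54, is larger than that of C4-C7, 0.23. Expressed as progress, the two forming bonds have made 38% of their change in bond order on average at the transition state. As to the position of the saddle point, the blind forecast that the transition state would be central does not hold: this is an early transition state.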